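The forecaster reasoned that the dimethylamino group would be handed from one carbon to another within a single molecule. What do the drawn structures allow? The reactant `C=[C-:1]/[NH+:5]=[N:4]\[CH2:3][N:9](C)C` carries a formal negative charge on C1 and a formal positive charge on N5. The product `C=[C:1]([N:9](C)C)[NH:5][N:4]=[CH2:3]` is drawn without formal charges. N9-C3 breaks and N9-C1 forms, and the atoms N9, C3, N4, N5 and C1 make a ring of five at the transition state.

The forecaster pictured N4 pushing N9 off C3 while N9 would bond to C1. It reasoned that C1 and C3 lie on the same side of the nitrogen-nitrogen double bond, so that N9 could reach C1 through the compact ring. The forecaster argued that quenching both charges should release much energy. It reasoned that such a driving force should pull the transition state toward the reactant side, so that the breaking bond would be only partly stretched and that the new bond would still be long. The forecaster thought that the cost of the ring and a partial loss of conjugation should set the height of the barrier.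

What has to be known at the outset? Where the atoms stand at the saddle point. The calculation gives 1.85 Å for N9-C1 and 1.52 Å for N9-C3 at the transition state. What are the reference values for these two distances? The calculation places N9-C3 at 1.45 Å at the reactant end of the path, and it places N9-C1 at 1.39 Å at the product end of the path.

Distances alone leave open how far each bond has changed, and a definition is needed here: by bond order is meant the Wiberg bond order in the IAO basis, by charge the IAO charge, at B3LYP-D3(BJ)/def2-SVP. The calculation gives N9-C1 with a bond order of 0.50 at the transition state and N9-C3 with a bond order of 0.88. As shares of the whole change, N9-C1 stands at 43% of its change in bond order, while N9-C3 stands at 11% of its change in bond order. Over both bonds, the two forming and breaking bonds have made 27% of their change in bond order on average. Which of the two moves earlier on the way? On the sequence, along the path N9-C3 lags behind N9-C1. Does an intermediate interrupt the transfer? According to the calculation, the path runs in one stage.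

Does charge move with the nitrogen? The calculation finds a charge of -0.23 e on N9 at the reactant end of the path and then a charge of -0.07 e on N9 at the transition state. For the receiving carbon it finds a charge of -0.03 e on C1 at the reactant end of the path and a charge of 0.10 e on C1 at the transition state.

Only now does the question of height arise, and it needs a convention: what follows is electronic energy at ωB97M-V/def2-TZVP on geometries from B3LYP-D3(BJ)/def2-SVP in the gas phase wherever nothing else is named, with each barrier counted from the minimum at the reactant end of the path. The calculation gives a 6.7 kcal/mol barrier in electronic energy above the minimum at the reactant end of the path at ωB97M-V/def2-TZVP//B3LYP-D3(BJ)/def2-SVP in the gas phase. How much is released beyond the saddle point? The calculation gives a reaction energy of -51.4 kcal/mol in electronic energy between the minima at the two ends of the path at ωB97M-V/def2-TZVP//B3LYP-D3(BJ)/def2-SVP in the gas phase.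

Now the verdicts, item by item. On the position of the transition state: the blind forecast that the transition state would be early holds: this is an early transition state. On the forming bond: the blind forecast of 2.15 Å for N9-C1 at the transition state came out 0.30 Å too long. On the breaking bond: the forecast of 1.85 Å for N9-C3 came out 0.33 Å too long. On the barrier: the blind forecast of 21.0 kcal/mol for the barrier in electronic energy above the minimum at the reactant end of the path at ωB97M-V/def2-TZVP//B3LYP-D3(BJ)/def2-SVP in the gas phase came out 14.3 kcal/mol too high.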